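Question: in `C[C:5](C)=[N+:6](C(F)F)[B-:2](F)(F)[CH2:3][CH:9]=[CH2:1]>>C[C:5](C)([CH2:1][CH:9]=[CH2:3])[N:6](C(F)F)[B:2](F)F`, which bonds change between the labelled atoms, and what barrier does the step have?

C1-C5 has to form and C3-B2 has to break. The step drawn here, read from left to right, is a transfer of the allyl group from boron to the imine carbon within the adduct of an allylborane with an imine, over a ring of six, giving an aminoborane. The reactant `[CH2:1]=[CH:9][CH2:3][B-:2](F)(F)[N+:6](=[C:5](C)C)C(F)F` is that adduct: B2 carries two fluorines, the methylene carbon C3 of the allyl group and N6, with a formal negative charge on B2 and a formal positive charge on N6. N6 also bears a difluoromethyl group and is double-bonded to C5, which carries two methyl groups. The allyl group runs from C3 through C9 to the terminal methylene carbon C1, with its double bond between C9 and C1. In the step, C1-C9 drops to a single bond, C9-C3 rises to a double bond and N6-C5 drops to a single bond. At the saddle point the reacting atoms form a ring of six atoms, in a boat. In the product `[CH2:3]=[CH:9][CH2:1][C:5](C)(C)[N:6]([B:2](F)F)C(F)F`, C5 bears the new bond to C1, C3 is the terminal methylene carbon of the allyl group, and N6 and B2 carry no formal charge.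

On geometries from B3LYP-D3(BJ)/def2-SVP throughout: electronic energies in the gas phase, with barriers from the reactant at its lowest located minimum. Between B3LYP-D3(BJ)/def2-SVP and B3LYP-D3(BJ)/def2-TZVP this step's barrier moves by +2.4 kcal/mol: from 13.5 kcal/mol to 15.9 kcal/mol. The class's own record, 192 steps computed alike: a median move of +1.4 kcal/mol, eight of ten from +1.0 kcal/mol to +1.9 kcal/mol: this step lies over the upper end of that span. To estimate the barrier at B3LYP-D3(BJ)/def2-TZVP of a next step computed alike, take its barrier at B3LYP-D3(BJ)/def2-SVP, add the median of the class and keep 0.5 kcal/mol as allowance; eight of ten or more of the counted steps lay inside. This step's own barriers, 13.5 kcal/mol at B3LYP-D3(BJ)/def2-SVP and 15.9 kcal/mol at B3LYP-D3(BJ)/def2-TZVP, differ by 2.4 kcal/mol; once the median is added the distance is 1.0 kcal/mol (the sum: 14.9 kcal/mol): outside the allowance. This step belongs to the 192 steps counted.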